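Start at the reactant end of the path, with nothing taken on trust and only the drawing to go on: `C=C[N:8]=[N+:9]=[N-:7].c1cc(C[C:6]#[CH:4])co1>>C=C[n:8]1[n:9][n:7][cH:4][c:6]1Cc1ccoc1`. As drawn, from left to right, this step is a 1,3-dipolar cycloaddition of an azide to an alkyne.

Read the azide atom by atom. N8 carries the vinyl group, N9 stands in the middle of the chain, and N7 stands at its free end. Now the alkyne. C6 and C4 share the triple bond; C6 carries a methylene group that links it to a five-membered ring with one oxygen atom, and C4 carries a hydrogen. That oxygen ring appears unchanged on the right-hand side of the drawing.

Two bonds form, N8-C6 and N7-C4. The vinyl group stays on N8 and the methylene group stays on C6. The ring that closes has five members, three of them nitrogen and two of them carbon. Going round it, N8 is joined to N9, N9 to N7, N7 to C4, C4 to C6 and C6 back to N8. The triple bond between C6 and C4 is drawn on the left only; on the right, C6-C4 is part of the new ring.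

The drawing ends there; distances and energies have to come from the calculation. What follows is electronic energy at B3LYP-D3(BJ)/def2-SVP in the gas phase, with each barrier counted from the complex of the two partners, wherever nothing else is named. By bond order is meant the Wiberg bond order in the IAO basis, by charge the IAO charge.

The two bonds to test are N8-C6 and N7-C4. What separates N8 from C6, and N7 from C4, near the start of the stretch in which the bonds change, and at what energy? The point at 4% of the stretch of the path in which the bonds change has an electronic energy at B3LYP-D3(BJ)/def2-SVP in the gas phase of 13.0 kcal/mol above the complex of the two partners, with 2.47 Å for N8-C6 (bond order 0.07), 2.47 Å for N7-C4 (0.09).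

Where does the transition state lie? The transition state comes at 30% of the stretch of the path in which the bonds change. How high is the transition state? The calculation gives an 18.9 kcal/mol barrier at B3LYP-D3(BJ)/def2-SVP in the gas phase, in electronic energy, above the complex of the two partners. Beside it stands a 24.3 kcal/mol barrier at ωB97M-V/def2-TZVP//B3LYP-D3(BJ)/def2-SVP in the gas phase, in electronic energy, above the complex of the two partners.

And how far have the two forming bonds changed at that transition state? At the transition state the two forming bonds stand, on average, at 22% of their change in bond order; under 40% counts as early and over 60% as late, so it is early; the per cent of the stretch measures something else, the place on the way. Along the path the bonds change in one stage.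

N8-C6 and N7-C4 deserve a second look. What do they show on the far side of the transition state? The point at 74% of the stretch of the path in which the bonds change has an electronic energy at B3LYP-D3(BJ)/def2-SVP in the gas phase of 18.2 kcal/mol below the complex of the two partners, with 1.81 Å for N8-C6 (bond order 0.82), 1.55 Å for N7-C4 (1.04).

The point at 74% of that stretch is not the path's end: its energy stands 47.9 kcal/mol above the minimum at the product end of the path. The calculation puts the whole step at a reaction energy of -66.1 kcal/mol at B3LYP-D3(BJ)/def2-SVP in the gas phase, in electronic energy, between the minima at the two ends of the path.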